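`COC(=O)C[C:5]#[N+:9][S-:3].c1csc([C:1]#[CH:2])c1`

A methylene group links the reacting carbon C5 of `COC(=O)C[C:5]#[N+:9][S-:3]` to a methyl ester group, and the ester carbonyl carbon is bonded directly to that methylene group. C5 carries no other substituent: it is triply bonded to N9, which bears a formal positive charge. N9 is bonded in turn to the terminal S3, which bears a formal negative charge. The reacting unit of this molecule is the row of atoms C5, N9 and S3. The partner, `c1csc([C:1]#[CH:2])c1`, has a carbon-carbon triple bond between C1 and C2. C1 carries a thiophene ring, attached through the ring carbon next to the ring sulfur, and C2 carries a single hydrogen. Two bonds form: C5-C2, which joins the carbon bearing the methylene group to the carbon bearing the hydrogen, and S3-C1, which joins the terminal sulfur to the carbon bearing the thiophene ring. C5-N9 and C2-C1 are triple bonds in the reactants; in the product each is a bond of the new ring, no longer triple. The product, `COC(=O)C[c:5]1[n:9][s:3][c:1](-c2cccs2)[cH:2]1`, is an isothiazole. Its ring has five atoms, with sulfur and nitrogen as neighbours. The ring runs C5, N9, S3, C1, C2 and back to C5, taking C5, N9 and S3 from one molecule and C1 and C2 from the other. The methylene group with its methyl ester stays on C5, now a ring carbon between N9 and C2. The thiophene ring stays on C1, now a ring carbon between S3 and C2, and the hydrogen stays on C2. The ring sulfur of the thiophene is a separate atom from S3 and stands outside the new ring. No bond of the ester group or of the thiophene ring changes as drawn.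

A card of this reaction's class is counted over 41 reactions that we have computed ourselves, each with a path that joins its two ends; each is, as drawn, a 1,3-dipolar cycloaddition of a nitrile sulfide to an alkyne; all of them are computed here along the path that bonds the substituted carbon of the alkyne to the sulfur end of the dipole, and pair a nitrile sulfide with a terminal alkyne; of this reaction the same holds, and the card was counted without it. The level is ωB97M-V/def2-TZVP//B3LYP-D3(BJ)/def2-SVP in the gas phase, the energies are electronic, and a barrier counts from the separated molecules. The card's barriers have a median of 8.4 kcal/mol, which is the card's estimate for this reaction; eight of ten lie between 5.6 kcal/mol and 11.5 kcal/mol. How far such an estimate carries, the members show: left out in turn and given the median of the others, they are missed by 1.9 kcal/mol on the mean; for 44% of them the estimate lies within two kcal/mol. This reaction's calculated barrier is 10.4 kcal/mol. Against the card's middle eight tenths this barrier lies inside the span. The estimate came out 2.0 kcal/mol too low, a miss about as large as the card's mean error of 1.9 kcal/mol. At the saddle point, C5-C2: between 2.16 Å and 2.36 Å in eight of ten of the card's reactions, 2.24 Å in their median, which is the estimate, 2.26 Å in the calculation, 0.02 Å apart; S3-C1: between 2.71 Å and 3.32 Å in eight of ten of the card's reactions, 2.85 Å in their median, which is the estimate, 2.97 Å in the calculation, 0.12 Å apart. Of the two forming bonds, estimate and calculation have the same one as the longer: S3-C1. Judged by how far the bond changes have come, the transition state is early.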